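In the reaction `[N:5]12CCC[C@H](Nc3ccnc4cc(ccc34)Cl)[C@H]2CCCC1.[CH3:8][Br:1]>>Clc1ccc2c(N[C@H]3CCC[N@+:5]4([CH3:8])CCCC[C@H]34)ccnc2c1.[Br-:1]`, N5 carries three carbon substituents and no hydrogen, while C8 carries three hydrogens and Br1. Two of the carbons on N5 are ring methylene groups, and the third is a ring-fusion methine carbon. That methine carbon is bonded to a second methine carbon, which bears a secondary amine nitrogen. This amine nitrogen links the saturated part of the substrate to a chlorinated quinoline ring. The saturated part consists of two six-membered rings sharing a carbon-nitrogen bond. Both reactants are neutral as drawn. In the product N5 bears a formal positive charge and four carbon substituents, and Br1 is a bromide anion. Two bonds change: N5-C8 forms and C8-Br1 breaks.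

The drawing shows a displacement of halide from an alkyl halide by a tertiary amine.

From the structures one would expect C8 to be open to attack and bromide to be a good leaving group. The forecaster reasoned that two neutral molecules would have to become a separating cation and anion. The forecaster argued that nothing around them would stabilise that charge, so the step should be slow. The forecaster assumed that joining two molecules would add a free-energy cost to the electronic barrier. Substantial charge separation should be needed at the transition state. The forecaster expected C8-Br1 to be clearly stretched there, and N5-C8 should remain clearly longer than in the product.

For the breaking bond the computation returns C8-Br1 at 1.94 Å in the path's first minimum. Across the two reacting bonds the optimised structure has 1.98 Å for N5-C8 and 2.43 Å for C8-Br1 in the transition state. For the new bond the computed value is an N5-C8 distance of 1.50 Å at the product end. On the forming bond, the blind forecast of 2.02 Å for N5-C8 at the saddle point ended up 0.04 Å too long. The guess of 2.48 Å for C8-Br1 turned out 0.05 Å too long.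

How far have the two bonds changed? GFN2-xTB supplied the Wiberg bond orders and the charges. The computed structure carries an N5-C8 bond order of 0.36 at the saddle, beside a C8-Br1 bond order of 0.59. Around C8 the attack geometry shows an angle N5-C8-Br1 of 175° at the transition state.

How high is the step? Counting starts at the isolated molecules, with gas-phase free energy (298 K and 1 atm, Grimme's treatment of low modes), where nothing else is named. OrbMol v2 (a neural network potential) provided both geometries and energies. The climb comes out as a barrier of 33.1 kcal/mol. The blind forecast of 28.0 kcal/mol for the barrier proved 5.1 kcal/mol too low. A single initial conformer lies behind the barrier. The potential was fitted to ωB97M-V/def2-TZVPD.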